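Here is the problem as it is set. Take the rearrangement `[H]/N=[C:4](/C)[O:1][C:6](N)=[CH2:2]>>[H]/N=[C:4](/C)[CH2:2][C:6](N)=[O:1]`, in which one molecule gives one molecule. How high is the barrier above the reactant, and what is the reaction energy?

The RGD1 data set gives the saddle point and the energies: electronic energies at B3LYP-D3/TZVP in the gas phase, each side as the set optimised it. Ours, on the set's geometries, are the bond orders (Wiberg, IAO basis) and the IAO charges, at B3LYP-D3(BJ)/def2-SVP. The set assigned the saddle point to this reaction with a trained classifier, and it reports no path followed from it at a DFT level.

Now the solution, and you begin with the drawings. Which bonds change? In the reactant C4 is bonded to O1, and O1 sits on C6, which bears an amino group and the double bond to C2. In the product C4 is bonded to C2. So C4-O1 breaks and C4-C2 forms. C6-O1 rises to a double bond and C6-C2 drops to a single bond. What kind of transition state does that make? The atoms C4, O1, C6 and C2 form a ring of four.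

What would you expect from the structures alone? The forecaster reasoned that a four-centre shift of this kind should carry a high barrier. It reasoned that the imine nitrogen could stabilise a partly positive C4, and that the amino group should push electron density toward C2. The forecaster pictured some ion-pair character in the ring, which it thought would bring the barrier down somewhat. For the geometry, the forecaster expected the new bond to be long still, and it expected the breaking bond to be stretched but the shorter of the two.

How high is the climb? The calculation gives a barrier of 42.8 kcal/mol above the reactant. On that value: the blind forecast of 38.0 kcal/mol for the barrier lies 4.8 kcal/mol under the calculated value. Where do the two bonds stand at the saddle point? The calculation gives C4-C2 at 2.23 Å and C4-O1 at 1.86 Å at the transition state. On the forming bond: the forecast of 2.10 Å for C4-C2 is 0.13 Å shorter than the calculated value and counts as a hit. On the breaking bond: the forecast of 1.95 Å for C4-O1 is 0.09 Å longer than the calculated value and counts as a hit. How far has each come? On the shares: C4-C2 has made 32% of its change in bond order, and C4-O1 has made 58% of its change in bond order.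

And the product side? The calculation gives a reaction energy that comes to -27.1 kcal/mol. For the way back it gives a reverse barrier above the product that comes to 69.9 kcal/mol.

The answer: a barrier of 42.8 kcal/mol above the reactant at B3LYP-D3/TZVP; a reaction energy of -27.1 kcal/mol at B3LYP-D3/TZVP.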